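What can be seen of this step before any calculation, and what cannot? Anyone forecasting it blind would have the structures and the list of changing bonds, and would have no number of the calculation. The structures can be set down at once: `CC(C)[C:3]([C:2](C)=[O:7])=[C:10]=[O:6].[CH2:4]=[O:8]>>CC(C)[C:3]1=[C:2](C)[O:7][CH2:4][O:8][C:10]1=[O:6]`. The step drawn here, read from left to right, is a [4+2] cycloaddition of an alpha-oxoketene with a carbonyl compound to a 1,3-dioxin-4-one. Partner A is `C[C:2](=[O:7])[C:3](=[C:10]=[O:6])C(C)C`, which bears C2, C3, O6, O7 and C10, and partner B is `[CH2:4]=[O:8]`, which bears C4 and O8.

Read the drawing atom by atom. In partner A, C3 carries the isopropyl group and is joined to C2 and C10. C2 carries the methyl group and O7, and C10 carries O6. In partner B, C4 is doubly bonded to O8. Two bonds form, O7-C4 and C10-O8. In the drawn structures C2-C3 rises to a double bond, while O7-C2, C3-C10 and C4-O8 each drop to a single bond. The product is drawn with a six-membered ring. What the drawing leaves open is the geometry of the saddle point and its height.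

The forecaster reasoned that C10 would be strongly electrophilic, since it stood between two cumulated double bonds and since its neighbour C3 carried an acyl group. The forecaster thought that O8 could reach this carbon readily, although it judged O8 a weak nucleophile. The forecaster pictured O7 as turning nucleophilic as electron density shifted through the conjugated framework, and it regarded C4 as a good electrophile. From this the forecaster concluded that C10-O8 would be the shorter bond at the transition state, and that O7-C4 would still be long. The forecaster argued that two strong sigma bonds would replace two pi bonds, and that so strongly exothermic a step would have an early transition state. The forecaster inferred the height of the barrier above the complex from the high reactivity it assumed for this ketene toward carbonyl compounds, and from the electrophilic character of formaldehyde.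

Does a saddle point exist, and where do its atoms stand? The calculation locates one with a single imaginary frequency of 208i cm-1. Take the bond at the acyl oxygen. The optimised structure has O7-C4 measuring 2.11 Å at the transition state. The forecast of 2.25 Å for O7-C4 was 0.14 Å too long, which counts as a hit. Now the bond at the ketene carbon. In the same structure the calculation has C10-O8 measuring 2.13 Å. The forecast of 1.85 Å for C10-O8 was 0.28 Å too short. Set side by side, O7-C4 at the transition state, 2.11 Å, and C10-O8, 2.13 Å, are about the same.

The next thing to know is the degree of bonding. By bond order is meant the Wiberg bond order in the IAO basis, by charge the IAO charge, at B3LYP-D3(BJ)/def2-SVP. In those terms the calculation has O7-C4 with a bond order of 0.21 at the transition state and C10-O8 with a bond order of 0.19. How much of the change has each forming bond covered? O7-C4 has covered 20% of the way to its product bond order, and C10-O8 has covered 18% of the way to its product bond order. On average the two forming bonds stand at 19% of their change in bond order. Where does that place the saddle point along the reaction? The blind forecast that the transition state would be early holds: the transition state is early.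

The remaining drawn changes need a look as well. What has happened in the old framework by this point? The computed values are C2-C3 with a bond order of 1.19 at the transition state, O7-C2 with a bond order of 1.62 and C3-C10 with a bond order of 1.45. The carbonyl of partner B shows C4-O8 with a bond order of 1.72. And how is the motion across the saddle shared out? Of the stretching of the two forming bonds in the imaginary mode, O7-C4 makes up 35%, and of the stretching of the two forming bonds in the imaginary mode, C10-O8 makes up 65%.

With the geometry in hand, the energies remain. Barriers are counted from the complex of the two partners; unless something else is named they are given in electronic energy, in the gas phase, at ωB97M-V/def2-TZVP//B3LYP-D3(BJ)/def2-SVP. Over the whole step the calculation gives a -31.3 kcal/mol reaction energy in electronic energy between the minima at the two ends of the path at ωB97M-V/def2-TZVP//B3LYP-D3(BJ)/def2-SVP in the gas phase. What does reaching the saddle geometry cost each partner? The electronic distortion energy of partner B at B3LYP-D3(BJ)/def2-SVP in the gas phase, 1.8 kcal/mol, is smaller than that of partner A, 13.9 kcal/mol. Set against these costs stands an electronic interaction energy of -12.5 kcal/mol between the two distorted partners at the transition state at B3LYP-D3(BJ)/def2-SVP in the gas phase. Which pair of frontier orbitals lies closer? The gap from the HOMO of partner A to the LUMO of partner B at B3LYP-D3(BJ)/def2-SVP, 5.4 eV, is smaller than the gap from the HOMO of partner B to the LUMO of partner A at B3LYP-D3(BJ)/def2-SVP, 6.0 eV.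

One question remains: the height of the barrier, and how much of it depends on the method chosen. With the saddle point and the minima on both sides kept as optimised at B3LYP-D3(BJ)/def2-SVP, the barrier in electronic energy above the complex of the two partners in the gas phase comes to 7.4 kcal/mol at B3LYP-D3(BJ)/def2-SVP, 8.1 kcal/mol at PBE0-D3(BJ)/def2-TZVP, 10.0 kcal/mol at ωB97X-D/def2-SVP, 11.9 kcal/mol at ωB97X-D/def2-TZVP and 11.0 kcal/mol at ωB97M-V/def2-TZVP. The blind forecast of 12.0 kcal/mol for the barrier in electronic energy above the complex of the two partners at ωB97M-V/def2-TZVP//B3LYP-D3(BJ)/def2-SVP in the gas phase was 1.0 kcal/mol too high, which counts as a hit.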